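All four paths start from the same two molecules, the diene `Br/[CH:9]=[CH:6]/[CH:2]=[CH2:3]` and the aldehyde `Fc1cc(F)cc(C[CH:5]=[O:1])c1`, and a sceptic asks at once what can differ between them. The carbon-oxygen double bond of the aldehyde adds across the diene ends C3 and C9, and these ends can be paired with C5 and O1 in two ways. The ortho pairing is drawn for its exo case as `Br/[CH:9]=[CH:6]/[CH:2]=[CH2:3].Fc1cc(F)cc(C[CH:5]=[O:1])c1>>Fc1cc(F)cc(C[C@H:5]2[C@H:9](Br)[CH:6]=[CH:2][CH2:3][O:1]2)c1`. Here C9-C5 forms and C3-O1 forms, placing the bromine-bearing carbon beside the carbon that carries the difluorophenylmethyl group. The meta pairing is drawn for its exo case as `Br/[CH:9]=[CH:6]/[CH:2]=[CH2:3].Fc1cc(F)cc(C[CH:5]=[O:1])c1>>Fc1cc(F)cc(C[C@@H:5]2[CH2:3][CH:2]=[CH:6][C@@H:9](Br)[O:1]2)c1`. Here C3-C5 forms and C9-O1 forms, placing bromine and the ring oxygen on one carbon.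

Each pairing also goes by two names, exo and endo. The ortho products `Fc1cc(F)cc(C[C@@H:5]2[O:1][CH2:3][CH:2]=[CH:6][C@H:9]2Br)c1` and `Fc1cc(F)cc(C[C@@H:5]2[O:1][CH2:3][CH:2]=[CH:6][C@@H:9]2Br)c1` differ in the drawn configuration at C9, and the meta products `Fc1cc(F)cc(C[C@@H:5]2[CH2:3][CH:2]=[CH:6][C@@H:9](Br)[O:1]2)c1` and `Fc1cc(F)cc(C[C@H:5]2[CH2:3][CH:2]=[CH:6][C@@H:9](Br)[O:1]2)c1` differ in the drawn configuration at C5. Each product has a new ring of six atoms. On every path C5-O1, C2-C3 and C6-C9 drop to single bonds and C2-C6 gains double-bond character.

What has to be known? How far have the new bonds come at each transition state, what barrier does each path have, and can the four be told apart at all?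

The measure of bond change needs defining: the bond orders are of Wiberg's kind, in the IAO basis and the charges are IAO charges, at B3LYP-D3(BJ)/def2-SVP. Start with the exo ortho path, where on average the two forming bonds stand at 42% of their change in bond order at the transition state of the exo ortho path. Barriers need a convention too: the level is ωB97M-V/def2-TZVP//B3LYP-D3(BJ)/def2-SVP in the gas phase, the energies are given in electronic energy and a barrier is counted from the separated molecules, unless something else is named. For this transition state the calculation comes to a barrier of 23.2 kcal/mol in electronic energy above the separated molecules at ωB97M-V/def2-TZVP//B3LYP-D3(BJ)/def2-SVP in the gas phase on the exo ortho path.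

Now its endo partner, where on average the two forming bonds stand at 42% of their change in bond order at the transition state of the endo ortho path. The computed energy of this structure gives a barrier of 22.5 kcal/mol in electronic energy above the separated molecules at ωB97M-V/def2-TZVP//B3LYP-D3(BJ)/def2-SVP in the gas phase on the endo ortho path.

The other pairing comes next, again with the exo case: on average the two forming bonds stand at 40% of their change in bond order at the transition state of the exo meta path. This saddle point has a barrier of 23.1 kcal/mol in electronic energy above the separated molecules at ωB97M-V/def2-TZVP//B3LYP-D3(BJ)/def2-SVP in the gas phase on the exo meta path.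

The remaining path is the endo one of this pairing, and there on average the two forming bonds stand at 39% of their change in bond order at the transition state of the endo meta path. Its saddle point comes to a barrier of 22.1 kcal/mol in electronic energy above the separated molecules at ωB97M-V/def2-TZVP//B3LYP-D3(BJ)/def2-SVP in the gas phase on the endo meta path.

Can these barriers separate the paths? Take the two endo paths: the barrier in electronic energy above the separated molecules at ωB97M-V/def2-TZVP//B3LYP-D3(BJ)/def2-SVP in the gas phase of the endo ortho path and that of the endo meta path lie 0.4 kcal/mol apart, which counts as about the same. On that pair the calculation is plain: the endo meta path and the endo ortho path lie too close to name a winner. Across the series there is a range of 1.1 kcal/mol between the lowest and the highest value of the barrier in electronic energy above the separated molecules at ωB97M-V/def2-TZVP//B3LYP-D3(BJ)/def2-SVP in the gas phase in the series. Within the ortho pairing, the barrier in electronic energy above the separated molecules at ωB97M-V/def2-TZVP//B3LYP-D3(BJ)/def2-SVP in the gas phase on the endo ortho path, 22.5 kcal/mol, and that on the exo ortho path, 23.2 kcal/mol, are about the same. Within the meta pairing, the barrier in electronic energy above the separated molecules at ωB97M-V/def2-TZVP//B3LYP-D3(BJ)/def2-SVP in the gas phase on the exo meta path, 23.1 kcal/mol, and that on the endo meta path, 22.1 kcal/mol, are about the same.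

What, then, sets the transition states apart? How evenly do the two new bonds grow on each path? In rising order of the synchronicity at the transition state: the endo meta path, 0.64; the exo meta path, 0.75; the endo ortho path, 0.91, and the exo ortho path, 0.93, about the same.

On the meta paths, which new bond has come further? C3-C5 is further along than C9-O1 at the transition state of the exo meta path, and at the transition state of the endo meta path, C3-C5 is further along than C9-O1.

Where along its path does each saddle point stand? The transition state of the endo ortho path is central, and the transition state of the exo ortho path is central. For the meta pairing, the transition state of the exo meta path is central, and the transition state of the endo meta path is early.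

One question remains: what charge does the diene end meeting C5 carry in each pairing? The exo paths have C9 with a charge of -0.22 e at the transition state of the exo ortho path and C3 with a charge of -0.29 e at the transition state of the exo meta path. The endo paths have C9 with a charge of -0.22 e at the transition state of the endo ortho path and C3 with a charge of -0.28 e at the transition state of the endo meta path.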